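What barrier does this four-membered ring have for splitting into two small molecules, and how far does that number depend on the kind of calculation behind it?

Begin with what sits on the reacting atoms in `O=[C:3]1[O:9][CH:2](O)[C:1]1=O>>O=[C:1]=[CH:2]O.O=[C:3]=[O:9]`: C1 and C3 each carry a doubly bonded oxygen, while C2 carries a hydrogen and a hydroxyl group.

What changes in this step is this: a carbon-carbon bond breaks, a carbon-oxygen bond breaks, a carbon-carbon single bond becomes a double bond and a carbon-oxygen single bond becomes a double bond; the class of this step holds steps that start from one molecule, taken from two public data sets and computed anew, that share one pattern of such changes with it.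

The sorting looks at the changing bonds and at which of them share an atom, at nothing beyond in the molecule; the members hold up to 9 non-hydrogen atoms.

The reactant `O=[C:3]1[O:9][CH:2](O)[C:1]1=O` is a four-membered ring made of C1, C2, O9 and C3. It is a lactone: C3 is the carbonyl carbon of the ester group, bonded to the ring oxygen O9, and C1 is a ketone carbon bonded to both C3 and C2. The ring is cut at two opposite edges, as C3-C1 breaks and C2-O9 breaks. On the two remaining edges, C2-C1 rises to a double bond and C3-O9 rises to a double bond. At the saddle point the reacting atoms form a ring of four atoms. Two molecules result: hydroxyketene `O=[C:1]=[CH:2]O`, where C1 now bears two double bonds, and carbon dioxide `O=[C:3]=[O:9]`, where O9 is now a doubly bonded oxygen on C3.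

Barriers from the minimum at the reactant end of the path, in electronic energy, in the gas phase, on geometries optimised at B3LYP-D3(BJ)/def2-SVP.

The barrier of this step: 42.1 kcal/mol at B3LYP/def2-SVP; 41.7 kcal/mol at B3LYP-D3(BJ)/def2-SVP; the move, -0.4 kcal/mol.

Its class, 99 steps computed alike, has a median of -0.5 kcal/mol for that change, with eight of ten from -0.8 kcal/mol to -0.2 kcal/mol: this step lies inside that span.

For a next step of this class computed alike, add the class's median to its barrier at B3LYP/def2-SVP and allow 0.3 kcal/mol either way for the barrier at B3LYP-D3(BJ)/def2-SVP: the sum lay that near in eight of ten or more of the steps counted.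

This step itself: 42.1 kcal/mol at B3LYP/def2-SVP against 41.7 kcal/mol at B3LYP-D3(BJ)/def2-SVP, 0.4 kcal/mol apart; with the median added 41.6 kcal/mol, 0.1 kcal/mol apart: within the allowance.

The 99 steps counted include this step.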